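`F[C:8]F.CN(C)C(=O)[CH:5]=[C:3](C)C`

Two fluorine atoms sit on C8, two methyl groups on C3, and a hydrogen and the dimethylamide group on C5, in the step drawn as `F[C:8]F.CN(C)C(=O)[CH:5]=[C:3](C)C>>CN(C)C(=O)[C@H:5]1[C:8](F)(F)[C:3]1(C)C`. C3 and C5 are joined by the double bond of the alkene partner, and the carbonyl carbon of the dimethylamide group is attached directly to C5. C3 carries no hydrogen, whereas C5 carries one. C8 stands in the other partner with the two fluorine atoms as its only neighbours.

The step drawn here, read from left to right, is an addition of a singlet carbene to an alkene (cyclopropanation).

As drawn, C8-C3 and C8-C5 form, and C3-C5 drops to a single bond. Both new bonds end at C8, and the dimethylamide group, the two methyl groups and the two fluorine atoms all stay on their carbons. The product as drawn holds a three-membered ring. C3, C5 and C8 make up that ring in the labelled product. The drawing leaves open how high the barrier is and where along the path the transition state lies.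

Throughout, unless the sentence names something else, read every energy as electronic energy at B3LYP-D3(BJ)/def2-SVP in the gas phase and every barrier as measured from the complex of the two partners. In what follows, by bond order is meant the Wiberg bond order in the IAO basis. The atom to watch along the path is C8, which carries both new bonds. The point at 23% of the stretch of the path in which the bonds change has an electronic energy at B3LYP-D3(BJ)/def2-SVP in the gas phase of 4.6 kcal/mol above the complex of the two partners, with 2.28 Å for C8-C3 (bond order 0.17), 2.61 Å for C8-C5 (0.18).

Where does the transition state lie? The transition state comes at 44% of the stretch of the path in which the bonds change. How far have the bond changes come there? Judged by how far the bond changes have come at the transition state, 41% on average (under 40% early, over 60% late), the transition state is central; the per cent of the stretch says where it lies on the way, which is another measure. How high does the climb to it go? The calculation gives a barrier of 7.4 kcal/mol at B3LYP-D3(BJ)/def2-SVP in the gas phase, in electronic energy, above the complex of the two partners. Beside it stands a barrier of 12.5 kcal/mol at ωB97M-V/def2-TZVP//B3LYP-D3(BJ)/def2-SVP in the gas phase, in electronic energy, above the complex of the two partners. The transition state has the s-cis shape: the non-reacting carbonyl group on C5 has its oxygen on the same side of its bond to C5 as the double bond C3-C5. The path runs in one stage.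

Beyond the saddle point, the bonds to look at are still C8-C3 and C8-C5. The point at 98% of the stretch of the path in which the bonds change has an electronic energy at B3LYP-D3(BJ)/def2-SVP in the gas phase of 33.7 kcal/mol below the complex of the two partners, with 1.50 Å for C8-C3 (bond order 0.96), 1.71 Å for C8-C5 (0.83). From the point at 98% of that stretch the energy has 15.2 kcal/mol yet to fall to the minimum at the product end of the path. The step has a reaction energy of -48.9 kcal/mol at B3LYP-D3(BJ)/def2-SVP in the gas phase, in electronic energy, between the minima at the two ends of the path.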